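`C/[N:5]=[CH:2]/[C:7]([N+](=O)[O-])=[CH:3]\[O:8][C:1](C)=O>>C[N:5](/[CH:2]=[C:7](/[N+](=O)[O-])[CH:3]=[O:8])[C:1](C)=O`

`CC(=O)[C:7](/[CH:2]=[N:5]/C)=[CH:3]/[O:8][C:1](C)=O>>CC(=O)/[C:7](=[CH:2]/[N:5](C)[C:1](C)=O)[CH:3]=[O:8]`

Each of the two reactions drawn here, read from left to right, is a 1,5-shift of an acyl group from oxygen to nitrogen.

What stays the same in both is the backbone and the group that travels. Each starting molecule is built on a chain of five atoms, N5, C2, C7, C3 and O8, with an imine at one end and an enol ester at the other. N5 carries a methyl group and is double-bonded to C2, C2 is joined to C7, C7 is double-bonded to C3, and C3 carries O8. On O8 sits an acetyl group with C1 as its carbonyl carbon. In both the nitro member and the acetyl member, the new bond N5-C1 forms and O8-C1 breaks. That acetyl group passes from the oxygen end of the chain to the nitrogen end. Along the chain, N5-C2 drops to a single bond, C2-C7 rises to a double bond, C7-C3 drops to a single bond and C3-O8 rises to a double bond. The one change between the members is the group on C7: a nitro group in the nitro member, a second acetyl group in the acetyl member. C7 is the middle atom of the chain, two atoms from N5 and two from O8; neither N5-C1 nor O8-C1 touches it. Each product is an amide, with methyl and acetyl on N5, and C2 double-bonded to C7, which carries the aldehyde carbon C3 and the varied group.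

The geometries come from B3LYP-D3(BJ)/def2-SVP for both levels; the numbers compared are electronic energies in the gas phase; two barriers that lie 1.0 kcal/mol or less apart count as too close to call; a barrier means, for both members, the height above the reactant at its lowest located minimum.

At B3LYP-D3(BJ)/def2-SVP, the nitro member has a barrier of 5.0 kcal/mol and the acetyl member one of 7.6 kcal/mol, a gap of 2.6 kcal/mol with the nitro member as the lower.

The nitro member's barrier stands at 5.3 kcal/mol and the acetyl member's at 7.8 kcal/mol at B3LYP-D3(BJ)/def2-TZVP; between the two lies a gap of 2.5 kcal/mol, the nitro member being the lower.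

The change from B3LYP-D3(BJ)/def2-SVP to B3LYP-D3(BJ)/def2-TZVP moves the nitro member's barrier by +0.3 kcal/mol and the acetyl member's by +0.2 kcal/mol; the gap, the acetyl member's barrier less the nitro member's, goes from +2.6 kcal/mol to +2.5 kcal/mol: a move of 0.1 kcal/mol.

Over 151 counted pairs, made of 137 reactions of this class, a gap moves by 0.5 kcal/mol in the median where a barrier moves by 2.2 kcal/mol (sizes alone), and by 1.2 kcal/mol or less in eight pairs of ten; of the 92 pairs whose gap is called at B3LYP-D3(BJ)/def2-SVP, the order at B3LYP-D3(BJ)/def2-TZVP is the same in 85, the reverse in none and too close to call in 7; this pair is one of those counted.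

Turning to a further pair of the class, what the gap is at B3LYP-D3(BJ)/def2-SVP serves as the estimate at B3LYP-D3(BJ)/def2-TZVP, and eight of ten stay within 1.2 kcal/mol of that; a single barrier is another matter: its median move, 2.2 kcal/mol, is at least twice the gap's, 0.5 kcal/mol; what is counted is what the change of level does to a pair's gap, not the error of either level.

This pair's own move of the gap, 0.1 kcal/mol, lies within the 1.2 kcal/mol that covers eight cases of ten; the order of the two holds, with the nitro member the lower at B3LYP-D3(BJ)/def2-SVP as at B3LYP-D3(BJ)/def2-TZVP.

How often such an estimate holds was counted on some computed cases of the class; for further cases it may hold less often.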